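Which end of `[N-]=[N+]=O` bonds to which carbon of `C=CC(=O)OC(C)C`, and what does each choice look like at its transition state?

Good question, and the drawings alone take us a good part of the way. Begin with the three-atom molecule, labelled as `[N-:9]=[N+:3]=[O:6]`. Its atoms stand in a row: N9 at one end with a negative formal charge, N3 in the middle with a positive formal charge, and O6 at the other end. Nothing else is attached to them. Now the second molecule, labelled as `CC(C)OC(=O)[CH:2]=[CH2:5]`. The double bond runs between C2 and C5. C2 carries the ester group directly, with the carbonyl carbon right next to it and the isopropyl group bonded to the ester's single-bonded oxygen. C5 is a plain methylene end with two hydrogens and no substituent at all.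

Each reactant offers two different ends, and that gives a fork. Join the ends and a ring of five atoms closes, holding O6, N3, N9, C2 and C5, whichever way round they meet. What differs is the pairing. On the path named substituted carbon at oxygen, O6-C2 forms and N9-C5 forms, as in `[N-:9]=[N+:3]=[O:6].CC(C)OC(=O)[CH:2]=[CH2:5]>>CC(C)OC(=O)[C@H:2]1[O:6][N:3]=[N:9][CH2:5]1`, and the product is `CC(C)OC(=O)[C@@H:2]1[CH2:5][N:9]=[N:3][O:6]1`. On the path named substituted carbon at nitrogen, O6-C5 forms and N9-C2 forms, as in `[N-:9]=[N+:3]=[O:6].CC(C)OC(=O)[CH:2]=[CH2:5]>>CC(C)OC(=O)[C@H:2]1[N:9]=[N:3][O:6][CH2:5]1`, and the product is `CC(C)OC(=O)[C@@H:2]1[CH2:5][O:6][N:3]=[N:9]1`. Two bonds form on each path, and on each path C2-C5 drops to a single bond and O6-N3 drops to a single bond.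

Which pairing would one pick from the structures alone? The forecaster reasoned, probably mistakenly, that N9 would be the nucleophilic end of the dipole and that O6 would be the less nucleophilic one; in nitrous oxide the nucleophilic end is usually taken to be the oxygen. The forecaster reasoned that the dipole would donate into the vacant orbital of the alkene, and that this orbital would have its larger coefficient on C5. From those premises one would then expect N9 to go to C5 and O6 to go to C2. The forecaster argued that the rival pairing would put N9 at the carbon with the smaller coefficient, and that it would force the supposedly less nucleophilic oxygen onto C5. The forecaster expected that the substituted carbon at oxygen path would have the lower barrier.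

For the energies, the level is ωB97M-V/def2-TZVP//B3LYP-D3(BJ)/def2-SVP in the gas phase and the energies are given in electronic energy, unless something else is named; a barrier is counted from the separated molecules. On the two barriers, the blind forecast that the substituted carbon at oxygen path would have the lower barrier does not hold: the barrier in electronic energy above the separated molecules at ωB97M-V/def2-TZVP//B3LYP-D3(BJ)/def2-SVP in the gas phase on the substituted carbon at oxygen path, 28.1 kcal/mol, and that on the substituted carbon at nitrogen path, 27.3 kcal/mol, are about the same.

That leaves the geometry, and here it helps to keep your two drawings side by side. Bond orders are Wiberg bond orders in the IAO basis, at B3LYP-D3(BJ)/def2-SVP. At the transition state of each path the reacting atoms form a ring of five atoms, and the ester's carbonyl group is s-cis to the reacting C2-C5 double bond.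

Begin with the pairing of O6 to C2 and N9 to C5. The optimised structure has 2.11 Å for O6-C2 and 1.92 Å for N9-C5 at the transition state of the substituted carbon at oxygen path. O6-C2 has covered 34% of the way to its product bond order, and N9-C5 has covered 50% of the way to its product bond order.

Now the other pairing, O6 to C5 and N9 to C2. Its saddle point shows 1.98 Å for O6-C5 and 2.06 Å for N9-C2 at the transition state of the substituted carbon at nitrogen path. O6-C5 has covered 43% of the way to its product bond order, and N9-C2 has covered 43% of the way to its product bond order.

Where do these structures stand on the way from reactants to product? The transition state is central in both paths.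

Back to the heights, with both barriers counted from their common zero. Set side by side, the barrier in electronic energy above the separated molecules at ωB97M-V/def2-TZVP//B3LYP-D3(BJ)/def2-SVP in the gas phase of the substituted carbon at nitrogen path and that of the substituted carbon at oxygen path lie 0.8 kcal/mol apart, which counts as about the same. As to a verdict between them, the substituted carbon at nitrogen path and the substituted carbon at oxygen path lie too close to name a winner.

What of the two rings once they have closed? The reaction energy in electronic energy between the separate, relaxed molecules of the two sides at ωB97M-V/def2-TZVP//B3LYP-D3(BJ)/def2-SVP in the gas phase on the substituted carbon at oxygen path, -8.9 kcal/mol, and that on the substituted carbon at nitrogen path, -8.2 kcal/mol, are about the same.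

One more comparison uses the method behind the geometries. The barrier in electronic energy above the separated molecules at B3LYP-D3(BJ)/def2-SVP in the gas phase on the substituted carbon at oxygen path, 22.8 kcal/mol, and that on the substituted carbon at nitrogen path, 22.8 kcal/mol, are about the same.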